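A: Start from the drawing, `[H]/N=[C:2]1/C[C:9](N)=[C:8](C)/[C:4]1=[N:6]/[H]`. It is a five-membered carbon ring. C2 carries an exocyclic imine and sits beside the ring methylene. C4 carries the other imine, with N6 as its nitrogen. C8 bears a methyl group, C9 bears an amino group, and C9-C8 is drawn as a double bond.

B: And the ring order runs C2, the methylene, C9, C8, C4 and back to C2. What does the product look like?

A: It is `[H]/N=[C:2]1/C[C:9]1(N)[C:8](C)=[C:4]=[NH:6]`. The methylene still links C2 and C9, and now C2-C9 forms, so a three-membered ring closes. C4-C2 breaks, which opens the old ring and leaves C4 in a side chain on C9.

B: Then the side chain needs redrawing. C9-C8 drops to a single bond and C4-C8 rises to a double bond. C4 ends with two double bonds, to C8 and to N6. C9 becomes a carbon with four single bonds: the amino group, the methylene, C2 and C8.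

A: Yes. C2 moves from C4 over to C9, while C8 stays between those two. The atoms C2, C4, C8 and C9 make up the ring at the saddle point, and N6 lies outside it.

B: So the questions. How high is the climb? Where on the path does the top lie? And where do C2-C9 and C4-C2 stand at points along the way?

A: Two conventions to begin with. For the energies, what follows is electronic energy at B3LYP-D3(BJ)/def2-SVP in the gas phase wherever nothing else is named, with each barrier counted from the minimum at the reactant end of the path. For the bonding, the bond orders are of Wiberg's kind, in the IAO basis and the charges are IAO charges.

B: Good. Take a point near the reactant end and look at the gap between C2 and C9 and at the bond holding C2 to C4.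

A: In the calculation, at 25% of the stretch of the path in which the bonds change the electronic energy at B3LYP-D3(BJ)/def2-SVP in the gas phase is 62.8 kcal/mol above the minimum at the reactant end of the path, with C2-C9 at 2.05 Å (bond order 0.10), C4-C2 at 1.82 Å (0.77).

B: Next I want the top itself. Where does it lie?

A: Computed along the same coordinate, the transition state lies at 62% of the stretch of the path in which the bonds change. In addition, judged by how far the bond changes have come, the transition state is late.

B: And the two carbon-carbon bonds, where does each reach its midpoint?

A: By bond order, C4-C2 is half changed at 48% of the stretch of the path in which the bonds change, and C2-C9 is half changed at 60% of that stretch.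

B: Is there any resting place on the way?

A: As for the shape, the path runs in one stage.

B: Now the height.

A: The saddle point stands for a barrier in electronic energy above the minimum at the reactant end of the path at B3LYP-D3(BJ)/def2-SVP in the gas phase that comes to 90.4 kcal/mol. A single-point energy on the same geometry yields a barrier in electronic energy above the minimum at the reactant end of the path at ωB97M-V/def2-TZVP//B3LYP-D3(BJ)/def2-SVP in the gas phase that comes to 91.5 kcal/mol.

B: Then go to the product end. What is left between C4 and C2, and what does the three-membered ring look like there?

A: Close to the end of the bond changes, at 97% of the stretch of the path in which the bonds change the electronic energy at B3LYP-D3(BJ)/def2-SVP in the gas phase is 75.6 kcal/mol above the minimum at the reactant end of the path, with C2-C9 at 1.59 Å (bond order 0.85), C4-C2 at 2.50 Å (0.03).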